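Six reacting atoms make the ring at the exo transition state of `Br[c:3]1[cH:1][cH:7]o[cH:4]1.FC(F)C[CH:2]=[O:5]>>FC(F)C[C@@H:2]1[C@@H:4]2O[C@@H:7]([CH:1]=[C:3]2Br)[O:5]1`: C4, C2, O5, C7, C1 and C3. I read the left side now. The molecule `Br[c:3]1[cH:1][cH:7]o[cH:4]1` is a furan with bromine on C3, and its ring runs C3, C1, C7, the ring oxygen, C4. The partner `[O:5]=[CH:2]CC(F)F` is an aldehyde, with C2 doubly bonded to O5 and a difluoroethyl chain on C2. As drawn, from left to right, this step is a hetero-Diels-Alder reaction of a diene with a heterodienophile. Two bonds form: C4-C2 and C7-O5. C2-O5 drops to a single bond. C4-C3 and C1-C7 each drop to a single bond, and C3-C1 rises to a double bond. In the product `FC(F)C[C@H:2]1[O:5][C@@H:7]2[CH:1]=[C:3](Br)[C@H:4]1O2`, the ring oxygen of the furan bridges C4 and C7, and bromine stays on C3.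

Now I fix the geometries. The saddle point and the minima on both sides were optimised at B3LYP-D3(BJ)/def2-SVP, and every other level here is a single point on those geometries. What does each other level do to the barrier? How high is the barrier at each one? What becomes of the reaction energy? What follows is electronic energy at B3LYP-D3(BJ)/def2-SVP in the gas phase, with each barrier counted from the separated molecules, wherever nothing else is named.

I take the other levels by name, one at a time, and write down each shift. To begin, going from B3LYP-D3(BJ)/def2-SVP to B3LYP/6-31G(d)//B3LYP-D3(BJ)/def2-SVP, in electronic energy in the gas phase, raises the barrier, counted from the separated molecules, by 5.3 kcal/mol. Next, going from B3LYP-D3(BJ)/def2-SVP to B3LYP-D3(BJ)/def2-TZVP//B3LYP-D3(BJ)/def2-SVP, in electronic energy in the gas phase, raises the barrier, counted from the separated molecules, by 2.9 kcal/mol. Then, going from B3LYP-D3(BJ)/def2-SVP to M06-2X/def2-TZVP//B3LYP-D3(BJ)/def2-SVP, in electronic energy in the gas phase, raises the barrier, counted from the separated molecules, by 3.0 kcal/mol. Finally, going from B3LYP-D3(BJ)/def2-SVP to ωB97X-D/def2-SVP//B3LYP-D3(BJ)/def2-SVP, in electronic energy in the gas phase, raises the barrier, counted from the separated molecules, by 2.0 kcal/mol.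

That settles the shifts, and I turn to the heights, with the geometry's own level in front and the others in the same order. In the calculation, the barrier in electronic energy above the separated molecules in the gas phase, always with the saddle point and the minima on both sides as optimised at B3LYP-D3(BJ)/def2-SVP, comes to 19.8 kcal/mol at B3LYP-D3(BJ)/def2-SVP, 25.1 kcal/mol at B3LYP/6-31G(d), 22.7 kcal/mol at B3LYP-D3(BJ)/def2-TZVP, 22.8 kcal/mol at M06-2X/def2-TZVP and 21.8 kcal/mol at ωB97X-D/def2-SVP.

Now the two sides of the step, one line for each level. I begin with a reaction energy that comes to 0.8 kcal/mol in electronic energy between the separate, relaxed molecules of the two sides at B3LYP-D3(BJ)/def2-SVP in the gas phase. Next I write down a reaction energy that comes to 4.9 kcal/mol in electronic energy between the separate, relaxed molecules of the two sides at B3LYP/6-31G(d)//B3LYP-D3(BJ)/def2-SVP in the gas phase. Beside it I set a reaction energy that comes to 4.8 kcal/mol in electronic energy between the separate, relaxed molecules of the two sides at B3LYP-D3(BJ)/def2-TZVP//B3LYP-D3(BJ)/def2-SVP in the gas phase. Then comes a reaction energy that comes to -1.8 kcal/mol in electronic energy between the separate, relaxed molecules of the two sides at M06-2X/def2-TZVP//B3LYP-D3(BJ)/def2-SVP in the gas phase. My list closes with a reaction energy that comes to -2.9 kcal/mol in electronic energy between the separate, relaxed molecules of the two sides at ωB97X-D/def2-SVP//B3LYP-D3(BJ)/def2-SVP in the gas phase.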